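What can be read off `[CH3:9][C-:6]=[N+:8]=[C:4]([CH3:10])N` as drawn? Its spine is C6, N8 and C4, with a formal positive charge on N8 and a formal negative charge on C6. C6 carries one methyl group, and the carbon of that group is C9. C4 carries an amino group and another methyl group, and the carbon of that group is C10. So there are two methyl groups, one at each end of the spine, and the two end carbons differ in what sits on them.

What has to happen for this molecule to reach a neutral product? The structures offer two answers, and each moves one hydrogen from a methyl group to the carbon at the opposite end of the spine. Written with labels, path 2 is `C[C:4](N)=[N+:8]=[C-:6][CH3:9]>>C[CH:4](N)[N:8]=[C:6]=[CH2:9]`. Here C9-H9 breaks and C4-H9 forms, while C9-C6 rises to a double bond. This path ends at `C=C=NC(C)N`. Path 1, with its own labels, is `C[C-:6]=[N+:8]=[C:4](N)[CH3:10]>>C/[CH:6]=[N:8]/[C:4](N)=[CH2:10]`. Here C10-H10 breaks and C6-H10 forms, while C4-C10 rises to a double bond. This path ends at `[CH2:10]=[C:4](N)/[N:8]=[CH:6]/C`. In both paths C4-N8 drops to a single bond.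

What could tell the two apart before any energy is known? The forecaster reasoned that the C10-H10 bond would be acidified by the cationic centre next to it. The forecaster pictured H10 travelling as a proton to the carbanion carbon C6. The forecaster thought that the C9-H9 bond would not be acidic at all. Path 2 would have to carry H9 as a hydride to the electrophilic C4. The forecaster judged that the conjugated product of path 1 would be the better stabilised of the two. The forecaster expected that path 1 would have the lower barrier. The forecaster guessed a size for the gap between the two barriers as well.

For the energies that follow, the level is ωB97M-V/def2-TZVP//B3LYP-D3(BJ)/def2-SVP in the gas phase and the energies are given in electronic energy, unless something else is named; a barrier is counted from the minimum at the reactant end of the path. The blind forecast that path 1 would have the lower barrier holds: the barrier in electronic energy above the minimum at the reactant end of the path at ωB97M-V/def2-TZVP//B3LYP-D3(BJ)/def2-SVP in the gas phase on path 2, 41.9 kcal/mol, is higher than that on path 1, 19.7 kcal/mol. As to the size of the separation, the blind forecast of 14.0 kcal/mol for the gap by which path 1 would lie below the other, both barriers taken in electronic energy above the minimum at the reactant end of the path at ωB97M-V/def2-TZVP//B3LYP-D3(BJ)/def2-SVP in the gas phase, came out 8.2 kcal/mol too small.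

What do the two saddle points look like? The thing to know is where the migrating hydrogen stands between its two carbons. For all that is said on the change in bonds, by bond order is meant the Wiberg bond order in the IAO basis, at B3LYP-D3(BJ)/def2-SVP. The optimised structure for H9 has 1.54 Å for C4-H9 and 1.44 Å for C9-H9 at the transition state of path 2. C9-H9 and C4-H9 are about equally far along at the transition state of path 2. Turning to H10, the saddle point shows 1.59 Å for C6-H10 and 1.34 Å for C10-H10 at the transition state of path 1.

What verdict do the two barriers give, once they are set side by side? Path 1 is favoured over path 2, of the paths computed. In numbers, the barrier in electronic energy above the minimum at the reactant end of the path at ωB97M-V/def2-TZVP//B3LYP-D3(BJ)/def2-SVP in the gas phase of path 2 lies 22.2 kcal/mol above that of path 1.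

Can the two transition states be told apart by their place along the path? The transition state is central in both paths. And by the way their bonds have changed at that point? The two paths are about the same in the mean share of their change in bond order that the two forming and breaking bonds have made and the synchronicity, all at the transition state.

That leaves the two products, which still have to be compared. The reaction energy in electronic energy between the minima at the two ends of the path at ωB97M-V/def2-TZVP//B3LYP-D3(BJ)/def2-SVP in the gas phase on path 2, -19.8 kcal/mol, is higher than that on path 1, -29.5 kcal/mol.

One doubt remains: how much do these barriers hang on the method used for the energies? Path 2 comes to a barrier on path 2 of 41.1 kcal/mol in electronic energy above the minimum at the reactant end of the path at B3LYP-D3(BJ)/def2-SVP in the gas phase. Path 1 comes to a barrier on path 1 of 21.4 kcal/mol in electronic energy above the minimum at the reactant end of the path at B3LYP-D3(BJ)/def2-SVP in the gas phase.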